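The step `C/[C:5](=[CH:4]/[C:2](C1CCC1)=[O:3])[O:9][CH:7]=O>>C[C:5](/[CH:4]=[C:2](/C1CCC1)[O:3][CH:7]=O)=[O:9]` has to make the bond O3-C7 and to break the bond O9-C7. The step drawn here, read from left to right, is a 1,5-shift of an acyl group between the two oxygens of an enol ester of a 1,3-dicarbonyl compound. In the reactant, C7 carries a hydrogen and a doubly bonded oxygen, and it is bonded to O9; this formyl group is the group that travels. O9 is bonded to C5, which also bears a methyl group and is joined by a double bond to C4. C4 is joined to C2, and C2 bears the carbonyl oxygen O3 and a cyclobutyl ring. Four further bonds change their order in the same step. C2-C4 rises to a double bond and C5-O9 rises to a double bond, while O3-C2 drops to a single bond and C4-C5 drops to a single bond. In the reactant the ester oxygen stands on the carbon with the methyl group, and the ketone carbon carries the cyclobutyl ring; in the product these roles are exchanged.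

The saddle point of this step and the minima on both sides were optimised at B3LYP-D3(BJ)/def2-SVP, and every other level named below is a single point on those geometries. How high is the barrier at the level of the geometry? What do the other levels give for the same saddle point, and how far does each stand from the first number?

What follows is electronic energy at B3LYP-D3(BJ)/def2-SVP in the gas phase wherever nothing else is named, with each barrier counted from the reactant at its lowest located minimum. The step has to cross a barrier of 10.4 kcal/mol in electronic energy above the reactant at its lowest located minimum at B3LYP-D3(BJ)/def2-SVP in the gas phase. The first single point yields a barrier of 10.2 kcal/mol in electronic energy above the reactant at its lowest located minimum at B3LYP-D3(BJ)/def2-TZVP//B3LYP-D3(BJ)/def2-SVP in the gas phase. A second single point on the saddle point gives a barrier of 9.4 kcal/mol in electronic energy above the reactant at its lowest located minimum at PBE0-D3(BJ)/def2-SVP//B3LYP-D3(BJ)/def2-SVP in the gas phase. For the third, the calculation finds a barrier of 13.5 kcal/mol in electronic energy above the reactant at its lowest located minimum at M06-2X/6-311+G(d,p)//B3LYP-D3(BJ)/def2-SVP in the gas phase.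

What of the two ends of the step? Both sides have one carbon-carbon double bond, a ketone carbonyl and a formate ester. At the level of the geometry, the step has a -0.1 kcal/mol reaction energy in electronic energy between the separate, relaxed molecules of the two sides at B3LYP-D3(BJ)/def2-SVP in the gas phase. The first single point yields a -0.1 kcal/mol reaction energy in electronic energy between the separate, relaxed molecules of the two sides at B3LYP-D3(BJ)/def2-TZVP//B3LYP-D3(BJ)/def2-SVP in the gas phase. The second brings a 0.1 kcal/mol reaction energy in electronic energy between the separate, relaxed molecules of the two sides at PBE0-D3(BJ)/def2-SVP//B3LYP-D3(BJ)/def2-SVP in the gas phase. The third gives a -0.2 kcal/mol reaction energy in electronic energy between the separate, relaxed molecules of the two sides at M06-2X/6-311+G(d,p)//B3LYP-D3(BJ)/def2-SVP in the gas phase.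

The shifts of the barrier against the level of the geometry come in the same order of levels. Going from B3LYP-D3(BJ)/def2-SVP to B3LYP-D3(BJ)/def2-TZVP//B3LYP-D3(BJ)/def2-SVP, in electronic energy in the gas phase, moves the barrier, counted from the reactant at its lowest located minimum, by 0.1 kcal/mol, which counts as about the same. Next, going from B3LYP-D3(BJ)/def2-SVP to PBE0-D3(BJ)/def2-SVP//B3LYP-D3(BJ)/def2-SVP, in electronic energy in the gas phase, moves the barrier, counted from the reactant at its lowest located minimum, by 0.9 kcal/mol, which counts as about the same. Lastly, going from B3LYP-D3(BJ)/def2-SVP to M06-2X/6-311+G(d,p)//B3LYP-D3(BJ)/def2-SVP, in electronic energy in the gas phase, raises the barrier, counted from the reactant at its lowest located minimum, by 3.1 kcal/mol.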